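How much of the new ring already exists at the saddle point of `C[C:1]#[N+:5][O-:9].C[C:3](c1ccc(OC(F)(F)F)cc1)=[S:8]>>C[C:1]1=[N:5][O:9][C@@:3](C)(c2ccc(OC(F)(F)F)cc2)[S:8]1`? The step drawn here, read from left to right, is a 1,3-dipolar cycloaddition of a nitrile oxide to a thiocarbonyl group. Partner A is `C[C:1]#[N+:5][O-:9]`, which bears C1, N5 and O9, and partner B is `C[C:3](=[S:8])c1ccc(OC(F)(F)F)cc1`, which bears C3 and S8. The drawing fixes what has to change. Two bonds form: C1-S8 joins the carbon end of partner A to the sulfur atom of partner B, and O9-C3 joins the oxygen end of partner A to the thiocarbonyl carbon of partner B. C1-N5 is a double bond in the drawn product, S8-C3 drops to a single bond, and N5-O9 stands inside the new ring. The product ring holds five atoms: C1, N5, O9, C3 and S8. C1 carries a methyl group; C3 carries a second methyl group and a benzene ring with a trifluoromethoxy group in the para position. How long are the two new bonds at the saddle point, and how much bond order have they gained? How much order remains in the bonds of the two partners? Which pairing of frontier orbitals lies closer? What does it cost to bend each partner into shape, how high is the barrier, and where does the step end?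

Bond orders are Wiberg bond orders in the IAO basis and charges are IAO charges. The saddle point shows 2.40 Å for C1-S8 and 2.36 Å for O9-C3 at the transition state. For comparison, the ring has C1-S8 at 1.77 Å at the product end of the path and O9-C3 at 1.44 Å. The new bonds appear with a bond order of 0.30 for C1-S8 at the transition state and a bond order of 0.20 for O9-C3. In terms of progress, C1-S8 stands at 29% of its change in bond order, and O9-C3 stands at 21% of its change in bond order. The bonds inherited from the two partners stand at a bond order of 2.14 for C1-N5, a bond order of 1.51 for S8-C3 and a bond order of 1.39 for N5-O9. The two forming bonds have made 25% of their change in bond order on average, and the calculation adds a synchronicity of 0.86 at the transition state. The path runs in one stage, and this is an early transition state.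

What follows is electronic energy at B3LYP-D3(BJ)/def2-SVP in the gas phase, with each barrier counted from the separated molecules, wherever nothing else is named. Two pairings of frontier orbitals are open to the partners, and the gap from the HOMO of partner B to the LUMO of partner A, 6.8 eV, is larger than the gap from the HOMO of partner A to the LUMO of partner B, 4.2 eV. The question of cost comes next. Bending the partners into their saddle-point shapes is the price to be paid, and the electronic distortion energy of partner A at B3LYP-D3(BJ)/def2-SVP in the gas phase, 14.0 kcal/mol, is larger than that of partner B, 2.4 kcal/mol. Against this stands an electronic interaction energy of -16.1 kcal/mol between the two distorted partners at the transition state at B3LYP-D3(BJ)/def2-SVP in the gas phase. The 14.0 kcal/mol of electronic energy to distort partner A, the 2.4 kcal/mol of electronic energy to distort partner B and the electronic interaction energy of -16.1 kcal/mol between them add up to the barrier of 0.3 kcal/mol in electronic energy above the separated molecules at B3LYP-D3(BJ)/def2-SVP in the gas phase. The path also offers a second reference point, with a barrier of 11.3 kcal/mol in electronic energy above the complex of the two partners at B3LYP-D3(BJ)/def2-SVP in the gas phase. Counted from the complex of the two partners the barrier in electronic energy at B3LYP-D3(BJ)/def2-SVP in the gas phase is 11.0 kcal/mol higher than counted from the separated molecules. One caution: in a basis of this size each partner borrows the other's basis functions once the two are close, which lowers the complex and the transition state by a few kcal/mol against the separated molecules (basis-set superposition). At the far end of the step stands a reaction energy of -36.8 kcal/mol in electronic energy between the separate, relaxed molecules of the two sides at B3LYP-D3(BJ)/def2-SVP in the gas phase. For steps of this kind the more reliable ωB97M-V/def2-TZVP puts the reaction energy about 8 kcal/mol lower than B3LYP-D3(BJ)/def2-SVP does, which would make it about -45 kcal/mol for this step.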